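Across `CC[C:4]1=[C:1](C)[O:8][C:2](=[O:7])[C:9]1=[O:5]>>CC[C:4]([C:1](C)=[O:8])=[C:9]=[O:5].[C-:2]#[O+:7]`, the bonds O8-C2 and C2-C9 have to be broken, and no pair of atoms that stands apart on the left is joined on the right. As drawn, from left to right, this step is a loss of carbon monoxide from a furan-2,3-dione to an alpha-oxoketene. The reactant `CC[C:4]1=[C:1](C)[O:8][C:2](=[O:7])[C:9]1=[O:5]` is a five-membered ring of O8, C2, C9, C4 and C1. Within it, C2 bears the exocyclic oxygen O7 and is bonded to the ring oxygen O8 and to C9, while C9 bears O5. C4 carries an ethyl group and C1 a methyl group, and these two carbons share the ring's double bond. With both of its ring bonds gone, C2 has O7 as its only partner: the diatomic product `[C-:2]#[O+:7]` is drawn with a triple bond, a negative charge on C2 and a positive charge on O7. The ring opens to the chain `CC[C:4](=[C:9]=[O:5])[C:1](C)=[O:8]`. In this product, C4-C1 drops to a single bond and C9-C4 rises to a double bond. C9, bonded to C4 and O5, is the ketene carbon. O8 has C1 as its only partner, and O8-C1 rises to a double bond. C1 with its methyl group and O8 forms an acetyl group on C4, beside the ethyl group. Only the level of the energy changes: the geometries are those of B3LYP-D3(BJ)/def2-SVP; all energies are electronic energies in the gas phase; a reaction energy is the difference between the separate, relaxed molecules of the two sides. At B3LYP/def2-SVP this step's reaction energy is 20.0 kcal/mol; at B3LYP-D3(BJ)/def2-SVP it is 22.9 kcal/mol: the reaction energy shifts by +2.9 kcal/mol. Over 350 counted steps of this class, shifts run from +2.6 kcal/mol to +3.2 kcal/mol in eight cases of ten, with a median of +3.0 kcal/mol; this step, one of those counted, lies inside that span. For a further step of this class, the reaction energy at B3LYP-D3(BJ)/def2-SVP is estimated as the one at B3LYP/def2-SVP plus 3.0 kcal/mol, allowing 0.4 kcal/mol, as far as that span reaches from the median; the margin is on the shift between the two levels alone, not on how accurate either level is. Worked on this step, 20.0 kcal/mol plus 3.0 kcal/mol makes 23.0 kcal/mol; the value computed at B3LYP-D3(BJ)/def2-SVP is 22.9 kcal/mol, 0.1 kcal/mol away, inside the margin.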